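`CC(=O)OC[C:7](=[C:6]=[O:9])[C:5](C)=[O:2].CO[C:4]#[CH:8]>>CO[c:4]1[o:2][c:5](C)[c:7](COC(C)=O)[c:6](=[O:9])[cH:8]1`

`CC(=O)OC[C:7](=[C:6]=[O:9])[C:5](C)=[O:2].C[C:4]#[CH:8]>>CC(=O)OC[c:7]1[c:6](=[O:9])[cH:8][c:4](C)[o:2][c:5]1C`

Read from left to right, both reactions drawn here are of one class: each is a [4+2] cycloaddition of an alpha-oxoketene with an alkyne to a 4H-pyran-4-one.

The methoxy member and the methyl member share one ketene partner. In it, C7 bears three groups: the ketene carbon C6, which is double-bonded to C7 and to O9; an acetyl group, whose carbonyl carbon C5 holds O2 and a methyl group; and an acetoxymethyl group. The four atoms O2, C5, C7 and C6 form a chain, with O2 and C6 at its ends. The other partner in each member is a terminal alkyne, whose triple bond joins C4 to C8, with a hydrogen on C8. In both members, two bonds form: O2-C4 and C6-C8. No bond breaks. As drawn, O2-C5 drops to a single bond, C7-C6 drops to a single bond, C5-C7 rises to a double bond, and the triple bond C4-C8 becomes a double bond.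

The one group that is changed stands on C4, an atom that gains a bond. In the methoxy member the alkyne is methoxyethyne, with the oxygen of the methoxy group bonded directly to C4. In the methyl member the alkyne is propyne, with a methyl group on C4. Each product contains a six-membered ring of one oxygen and five carbons. The ring runs O2, C5, C7, C6, C8, C4, with O9 as the carbonyl oxygen on C6, and the changed group stands beside the ring oxygen O2.

The level B3LYP-D3(BJ)/def2-SVP and the gas phase apply to every barrier here; two barriers that lie 1.0 kcal/mol or less apart count as too close to call; the geometries come from B3LYP-D3(BJ)/def2-SVP for both kinds of energy, the harmonic frequencies from the same level; the two barriers have the same kind of zero: the separated molecules; the free energies are for 298.15 K, each molecule taken as an ideal gas at 1 atm; at the saddle point the two molecules move as one: of two molecules' translation and rotation only one molecule's is left, and the free energy counts that loss where the electronic energy does not.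

In electronic energy the barrier is 5.3 kcal/mol for the methoxy member and 18.6 kcal/mol for the methyl member: the methoxy member has the lower barrier, by 13.3 kcal/mol.

The methoxy member comes to a barrier of 19.3 kcal/mol in free energy, the methyl member to one of 30.8 kcal/mol; between the two lies a gap of 11.5 kcal/mol, the methoxy member being the lower.

Between electronic energy and free energy the two barriers move by +14.0 kcal/mol (the methoxy member) and +12.2 kcal/mol (the methyl member); the gap, the methyl member's barrier less the methoxy member's, goes from +13.3 kcal/mol to +11.5 kcal/mol: a move of 1.8 kcal/mol.

Across 301 counted pairs of 218 reactions in this class, a single barrier moves by a median of 12.7 kcal/mol, the gap of a pair by a median of 0.5 kcal/mol, signs left aside; eight of ten gaps stay within 0.8 kcal/mol; the order that is called in electronic energy, in 196 pairs, stands in free energy in 170, is turned round in none and is too close to call in 26; this pair is among those counted.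

If a further pair of this class is in question, the gap in free energy is usually found within 0.8 kcal/mol of the gap in electronic energy; a barrier by itself moves by 12.7 kcal/mol in the median, at least twice as far as a gap (0.5 kcal/mol); these numbers leave aside how near the harmonic treatment comes to the truth.

With 1.8 kcal/mol, the move of this pair's gap lies beyond the allowance of 0.8 kcal/mol; and the order stands: the lower barrier is the methoxy member's in electronic energy and in free energy.

How often such an estimate holds was counted on some computed cases of the class; for further cases it may hold less often.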